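How far can someone get with this reaction from the drawn structures alone, before any calculation is run?

Let us begin with what the forecaster could see, and what not. It saw the structures, the bonds that change, the level of theory, the medium and what was asked, and it saw no number from the calculation. The reaction as drawn is `CC[C:4]#[N+:8][O-:3].C[C:7]([N+](=O)[O-])=[CH2:2]>>CC[C:4]1=[N:8][O:3][C@@:7](C)([N+](=O)[O-])[CH2:2]1`.

The step drawn here, read from left to right, is a 1,3-dipolar cycloaddition of a nitrile oxide to an alkene.

Partner A is `CC[C:4]#[N+:8][O-:3]`, which bears O3, C4 and N8, and partner B is `[CH2:2]=[C:7](C)[N+](=O)[O-]`, which bears C2 and C7.

Read the structures slowly. In partner A the ethyl group sits on C4, C4 is triply bonded to N8, and N8 carries O3, with a formal positive charge on N8 and a formal negative charge on O3. In partner B, C2 is the methylene end of a double bond, and C7 at the other end bears the methyl group and the nitro group. Two bonds form, C4-C2 and O3-C7. The double bond C2-C7 drops to a single bond. The product is a five-membered ring of C4, N8, O3, C7 and C2, and a double bond remains between C4 and N8.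

Now the forecast. The forecaster reasoned that the nitro group on C7 would make the alkene electron-poor, with C2 as its electrophilic site. It mistook C4 for the nucleophilic end of the dipole, which in a nitrile oxide is the oxygen. The forecaster expected the contact between C4 and C2 to be the main interaction, with the bond between O3 and C7 trailing. It thought the methyl and nitro groups on C7 would also keep O3-C7 the longer of the two forming bonds at the saddle point. The forecaster argued that the nitro group should narrow the frontier-orbital gap and should bring the barrier above the complex down. It reasoned that two new sigma bonds in place of a pi bond and part of a triple bond should release plenty of energy; it concluded that the transition state should come early.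

Now we turn to the calculation, beginning with the geometry. The saddle point carries a single imaginary frequency of 393i cm-1. Its optimised structure has C4-C2 measuring 2.14 Å at the transition state. The forecast of 2.15 Å for C4-C2 proved 0.01 Å too long, which counts as a hit. The other new bond appears as O3-C7 measuring 2.38 Å. The forecast of 2.45 Å for O3-C7 proved 0.07 Å too long, which counts as a hit. For comparison, the calculation has C4-C2 measuring 1.51 Å at the product end of the path and O3-C7 measuring 1.42 Å.

How far have the bonds come at that point? Bond orders are Wiberg bond orders in the IAO basis and charges are IAO charges, at B3LYP-D3(BJ)/def2-SVP. The two new bonds stand at C4-C2 with a bond order of 0.32 at the transition state and O3-C7 with a bond order of 0.18. The bonds already present show C4-N8 with a bond order of 2.11, C2-C7 with a bond order of 1.58 and N8-O3 with a bond order of 1.42. C4-C2 has covered 33% of the way to its product bond order, and O3-C7 has covered 19% of the way to its product bond order. The two forming bonds have made 26% of their change in bond order on average. The blind forecast that the transition state would be early holds: this is an early transition state. Along the path the bonds change in one stage, and along the path O3-C7 lags behind C4-C2.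

That leaves the energies. The setting, unless another is named: electronic energy, ωB97M-V/def2-TZVP//B3LYP-D3(BJ)/def2-SVP, the gas phase, with a barrier measured from the complex of the two partners. Across the whole step the calculation has a reaction energy of -43.9 kcal/mol between the minima at the two ends of the path, in electronic energy at ωB97M-V/def2-TZVP//B3LYP-D3(BJ)/def2-SVP in the gas phase. Reaching the saddle point takes 16.0 kcal/mol of electronic energy to distort partner A into its transition-state shape at B3LYP-D3(BJ)/def2-SVP in the gas phase. Partner B asks for 5.0 kcal/mol of electronic energy to distort partner B into its transition-state shape at B3LYP-D3(BJ)/def2-SVP in the gas phase. Against these costs stands an electronic interaction energy of -15.5 kcal/mol between the two distorted partners at the transition state at B3LYP-D3(BJ)/def2-SVP in the gas phase. One figure for the climb is a 5.6 kcal/mol barrier above the separated molecules, in electronic energy at B3LYP-D3(BJ)/def2-SVP in the gas phase. The figure in the home setting is an 18.0 kcal/mol barrier above the complex of the two partners, in electronic energy at ωB97M-V/def2-TZVP//B3LYP-D3(BJ)/def2-SVP in the gas phase. The blind forecast of 11.5 kcal/mol for the barrier in electronic energy above the complex of the two partners at ωB97M-V/def2-TZVP//B3LYP-D3(BJ)/def2-SVP in the gas phase proved 6.5 kcal/mol too low.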